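A: What happens, bond by bond, in this step: `CC(=O)OC[C:6]1=[CH:4]CCC[C@H:2]1[N:8]=[N+:5]=[N-:9]>>CC(=O)OC[C:6]1=[CH:2]CCC[C@@H:4]1[N:9]=[N+:5]=[N-:8]`?

B: At the saddle point, how much of the old carbon-nitrogen bond is left, and how much of the new one is there? Let us read the drawing to get to that. The left-hand molecule holds a six-membered ring with one double bond in it. That double bond is C6-C4. C6 also carries the acetoxymethyl group, and its ring neighbour C2 carries the azide group through N8, with the chain running on through N5 to N9. On the right-hand side N9 sits on C4, and the ring double bond is C2-C6. N9-C4 forms and N8-C2 breaks. C2-C6 rises to a double bond and C6-C4 drops to a single bond. As drawn, from left to right, this step is a [3,3]-sigmatropic shift of an allylic azide (Winstein rearrangement). The two sides of this step are mirror images of one molecule, which a drawing without stereo marks does not show: the step is degenerate.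

Is there an intermediate on the way, or do all these changes belong to a single event? Along the path the bonds change in one stage.

Now the distances. The bond that has to break starts from an N8-C2 distance of 1.49 Å at the reactant end of the path, and the bond that has to form arrives at an N9-C4 distance of 1.50 Å at the product end of the path. The optimised saddle point has lengths of 2.21 Å for N9-C4 and 2.18 Å for N8-C2 at the transition state.

How much of each bond is there at that point? By bond order is meant the Wiberg bond order in the IAO basis, by charge the IAO charge, at B3LYP-D3(BJ)/def2-SVP. The calculation has an N8-C2 bond order of 0.31 at the transition state and an N9-C4 bond order of 0.30. How far has each bond come from where it began? N9-C4 has made 32% of its change in bond order, and N8-C2 has made 67% of its change in bond order. Along the path N9-C4 lags behind N8-C2. Where, then, does the saddle point lie between the two ends? On average the two forming and breaking bonds stand at 50% of their change in bond order at the transition state, and this is a central transition state.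

The azide chain is drawn alike on both sides, so what do its two nitrogen-nitrogen links look like at the saddle point? The structure has an N5-N9 bond order of 1.90 at the transition state and an N8-N5 bond order of 1.91.

Does charge gather on the nitrogen that is arriving at the ring? We meet N9 with a charge of -0.22 e at the reactant end of the path and N9 with a charge of -0.34 e at the transition state. The carbon it reaches shows up as C4 with a charge of -0.11 e at the reactant end of the path and C4 with a charge of -0.02 e at the transition state.

How high is the climb? The level is ωB97M-V/def2-TZVP//B3LYP-D3(BJ)/def2-SVP in the gas phase and the energies are given in electronic energy, unless something else is named; a barrier is counted from the reactant at its lowest located minimum. The calculation gives a barrier of 26.6 kcal/mol in electronic energy above the reactant at its lowest located minimum at ωB97M-V/def2-TZVP//B3LYP-D3(BJ)/def2-SVP in the gas phase.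

And where does the step end? It closes with a reaction energy in electronic energy between the separate, relaxed molecules of the two sides at ωB97M-V/def2-TZVP//B3LYP-D3(BJ)/def2-SVP in the gas phase that comes to -0.2 kcal/mol.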